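In `CCO/[CH:4]=[CH:9]/[CH2:1][N:7]=[N+:8]=[N-:5]>>CCO[C@H:4]([CH:9]=[CH2:1])[N:5]=[N+:8]=[N-:7]`, which moves first, the bond being lost or the bond being made?

As drawn, from left to right, this step is a [3,3]-sigmatropic shift of an allylic azide (Winstein rearrangement).

Start with the drawing. A chain of six atoms runs C4, C9, C1, N7, N8, N5. The ethoxy group stands on C4, at one end of the carbon-carbon double bond, and C1 is a methylene carbon carrying the azide through N7. On the product side, C4 still holds the ethoxy group and now also holds N5, while C1 and C9 make up a terminal vinyl group. Two bonds have to change partners: N5-C4 forms and N7-C1 breaks. Along the carbon chain, C1-C9 rises to a double bond and C9-C4 drops to a single bond. Open questions for later: how far apart are the reacting atoms at the saddle point, how far has each bond come, and what happens to the charge on C4, the ethoxy-bearing carbon?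

Geometry comes first. The calculation begins with N7-C1 at 1.49 Å at the reactant end of the path and finishes with N5-C4 at 1.51 Å at the product end of the path. Between those two ends, the saddle point has N5-C4 at 2.25 Å and N7-C1 at 2.26 Å at the transition state.

Distances give one view, and bond orders give another. The charges are IAO charges and the bond orders are of Wiberg's kind, in the IAO basis, at B3LYP-D3(BJ)/def2-SVP. N5-C4 has covered 28% of the way to its product bond order at the transition state, whereas N7-C1 has covered 72% of the way to its product bond order. That settles the opening question: along the path N7-C1 changes before N5-C4. Along the carbon chain, the saddle point carries a bond order of 1.57 for C1-C9 at the transition state and a bond order of 1.34 for C9-C4. The transition state is central, and on average the two forming and breaking bonds stand at 50% of their change in bond order at the transition state. The path runs in one stage.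

Now the charges at the two atoms joining up. C4 starts with a charge of 0.07 e on C4 at the reactant end of the path, and the saddle point has a charge of 0.17 e on C4 at the transition state. For N5, the pair is a charge of -0.21 e on N5 at the reactant end of the path and a charge of -0.39 e on N5 at the transition state.

Next, the energy. Energies are given in electronic energy with zero-point energy at ωB97M-V/def2-TZVP//B3LYP-D3(BJ)/def2-SVP in the gas phase, unless something else is named, and a barrier is counted from the minimum at the reactant end of the path. How high is the climb? The calculation puts it at a barrier of 22.1 kcal/mol in electronic energy with zero-point energy above the minimum at the reactant end of the path at ωB97M-V/def2-TZVP//B3LYP-D3(BJ)/def2-SVP in the gas phase. And where does the step end? The product side comes out with a reaction energy in electronic energy with zero-point energy between the minima at the two ends of the path at ωB97M-V/def2-TZVP//B3LYP-D3(BJ)/def2-SVP in the gas phase that comes to 0.8 kcal/mol.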